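In the reaction `C[C:3](N)=[CH2:8].[H]/N=[C:4](/C)[O:2]C>>[H]/N=[C:4](/C)[C:3](C)(N)[CH2:8][O:2]C`, an amino group and a methyl group sit on C3, one carbon of a terminal double bond whose other end is the methylene carbon C8, while a methyl group, an imine nitrogen and the methoxy oxygen O2 sit on C4.

The bonds that change in this step: a carbon-carbon bond forms, a carbon-oxygen bond forms, a carbon-oxygen bond breaks and a carbon-carbon double bond becomes a single bond; the members of its class, steps that start from two molecules, drawn from a public data set and recomputed here, share this pattern.

Of a structure only the changing bonds, and which of them have an atom in common, decide on membership; 10 non-hydrogen atoms is the largest member's size.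

One molecule is an enamine, with its amino group on the inner alkene carbon. The other is an imidate, methyl acetimidate, whose imine nitrogen carries one hydrogen and whose carbon C4 bears both that nitrogen and O2. The C4-C3 bond forms and links the imidate carbon to the amino-bearing alkene carbon. The O2-C8 bond forms at the methylene end. The C4-O2 bond breaks. The C3-C8 bond drops to a single bond. At the saddle point the reacting atoms C3, C4, O2 and C8 form a ring of four atoms. The product is one open-chain molecule with two new bonds: C3 now bears the amino group, a methyl group, C4 and C8 and carries no hydrogen; C4 bears a methyl group, the imine nitrogen and C3; C8 is a methylene carbon bearing O2, which links it to the methyl group of the former methoxy group.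

In this class two molecules meet at the saddle point; level, geometries and harmonic frequencies: B3LYP-D3(BJ)/def2-SVP; ideal gases, 298.15 K, 1 atm each; barriers count from the separated molecules.

The Gibbs free energy of activation is the electronic barrier plus the changes in zero-point energy and thermal enthalpy, plus the entropy term, which is minus the temperature times the change in entropy.

In electronic energy the barrier is 68.0 kcal/mol, in free energy 80.6 kcal/mol: this step's correction comes to +12.6 kcal/mol.

Two molecules become one unit at the saddle point, so free motion turns into vibration: the entropy term alone comes to +13.2 kcal/mol.

170 steps counted for the class: a median correction of +12.6 kcal/mol, four in five between +9.8 kcal/mol and +14.2 kcal/mol; this step's correction lies inside that range.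

With only the electronic barrier of a further step in hand: add 12.6 kcal/mol, keep 2.8 kcal/mol as margin; at least four of five counted steps lay inside.

Here: 80.6 kcal/mol by the sum, 80.6 kcal/mol by the calculation: 0.0 kcal/mol apart, inside the margin.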